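How close can someone come to the barrier and the transition state of this step with nothing but the drawn structures to go on?

Begin with what the forecaster could see: the two structures, the bonds that change, the level, the medium and the question asked. What it could not see was any number from the calculation, neither an energy nor a length nor a bond order. All of its reasoning therefore has to start from the drawing, so let us read that drawing together.

The step as drawn is `CCOc1ccc[n:6]c1.C=C[CH2:7][Cl:9]>>C=C[CH2:7][n+:6]1cccc(OCC)c1.[Cl-:9]`.

The step drawn here, read from left to right, is a Menshutkin-type alkylation of an azine at nitrogen by an alkyl halide.

Partner A is `CCOc1ccc[n:6]c1`, which bears N6, and partner B is `C=C[CH2:7][Cl:9]`, which bears C7 and Cl9. Partner A is a six-membered ring with N6 as its ring nitrogen, and an ethoxy group sits on a ring carbon, with one ring carbon between that position and N6. Partner B is a three-carbon chain in which C7 carries Cl9 and is joined to a vinyl group. Two bonds change: N6-C7 forms and C7-Cl9 breaks. On the right of the arrow, N6 bears a formal positive charge and Cl9 stands apart as chloride.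

Now follow the forecaster. The forecaster reasoned that the ethoxy group would do little to the lone pair on N6 from its place meta to the nitrogen. It reasoned that partner A should behave roughly like the unsubstituted ring, a moderate nucleophile. The forecaster expected the vinyl group beside C7 to ease the substitution by conjugation relative to a plain primary alkyl chloride. It judged chloride a good leaving group. The forecaster assumed that charge separation along the path would give a transition state somewhat like the product in its distances. That should mean a carbon-chlorine bond stretched past its normal length and a nitrogen-carbon bond still long but partly formed. The forecaster concluded with one value for the barrier and one for each of the two distances. It judged the transition state central.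

Now to the calculation, one question at a time. What kind of point lies between the two sides? The computed structure carries a single imaginary frequency of 336i cm-1, and the path runs in one stage.

Take the new bond. The optimised structures show N6-C7 at 1.49 Å at the product end of the path and N6-C7 at 2.32 Å at the transition state. The forecast of 2.10 Å for N6-C7 was 0.22 Å too short.

Now the bond that is lost. The same optimisations give C7-Cl9 at 1.85 Å at the reactant end of the path and C7-Cl9 at 2.37 Å at the transition state. The forecast of 2.40 Å for C7-Cl9 was 0.03 Å too long, which counts as a hit.

How do the three reacting atoms line up? They make an angle N6-C7-Cl9 of 164° at the transition state.

How far has each bond travelled by then? A word on the yardstick comes before the answer: the bond orders are of Wiberg's kind, in the IAO basis and the charges are IAO charges, at B3LYP-D3(BJ)/ma-def2-SVP (with p functions on hydrogen). The structure shows an N6-C7 bond order of 0.23 at the transition state and a C7-Cl9 bond order of 0.44. Measured along the whole change, N6-C7 has covered 24% of the way to its product bond order, and C7-Cl9 has covered 54% of the way to its product bond order. On average the two forming and breaking bonds stand at 39% of their change in bond order. The blind forecast that the transition state would be central does not hold: this is an early transition state. C7-Cl9 is further along than N6-C7 at the transition state, and along the path C7-Cl9 changes before N6-C7. Look also at the motion across the saddle point: of the stretching of the two forming and breaking bonds in the imaginary mode, N6-C7 makes up 45%. Between the partners, partner A has given up 0.20 e of charge at the transition state, and partner B has taken up 0.20 e of charge at the transition state.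

What remains is the price of reaching this structure. Barriers are counted from the separated molecules; unless something else is named they are given in electronic energy, in a conductor-like polarizable continuum model of acetonitrile, at ωB97M-V/def2-TZVP//B3LYP-D3(BJ)/ma-def2-SVP (with p functions on hydrogen); the geometries were optimised in that medium too.

How is the cost shared between the partners? The electronic distortion energy of partner B at B3LYP-D3(BJ)/ma-def2-SVP (with p functions on hydrogen) in a conductor-like polarizable continuum model of acetonitrile, 14.9 kcal/mol, is larger than that of partner A, 1.5 kcal/mol. The 1.5 kcal/mol of electronic energy to distort partner A, the 14.9 kcal/mol of electronic energy to distort partner B and the electronic interaction energy of -7.9 kcal/mol between them add up to the barrier of 8.5 kcal/mol in electronic energy above the separated molecules at B3LYP-D3(BJ)/ma-def2-SVP (with p functions on hydrogen) in a conductor-like polarizable continuum model of acetonitrile.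

What part does the continuum play? Going from the gas phase to a conductor-like polarizable continuum model of acetonitrile at B3LYP-D3(BJ)/ma-def2-SVP (with p functions on hydrogen), both on the geometries optimised in a conductor-like polarizable continuum model of acetonitrile, in electronic energy, lowers the barrier, counted from the separated molecules, by 6.8 kcal/mol.

And the step as a whole? The calculation gives a -10.3 kcal/mol reaction energy in electronic energy between the separate, relaxed molecules of the two sides at ωB97M-V/def2-TZVP//B3LYP-D3(BJ)/ma-def2-SVP (with p functions on hydrogen) in a conductor-like polarizable continuum model of acetonitrile.

The climb itself remains, level by level. Across the functionals, the barrier in electronic energy above the separated molecules in a conductor-like polarizable continuum model of acetonitrile, always with the saddle point and the minima on both sides as optimised at B3LYP-D3(BJ)/ma-def2-SVP (with p functions on hydrogen), comes to 8.5 kcal/mol at B3LYP-D3(BJ)/ma-def2-SVP (with p functions on hydrogen), 11.5 kcal/mol at B3LYP-D3(BJ)/def2-TZVP, 19.0 kcal/mol at M06-2X/def2-TZVP, 17.4 kcal/mol at ωB97X-D/def2-TZVP and 17.8 kcal/mol at ωB97M-V/def2-TZVP. The blind forecast of 22.0 kcal/mol for the barrier in electronic energy above the separated molecules at ωB97M-V/def2-TZVP//B3LYP-D3(BJ)/ma-def2-SVP (with p functions on hydrogen) in a conductor-like polarizable continuum model of acetonitrile was 4.2 kcal/mol too high.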